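`c1coc([C@H:2]([CH2:9][CH:1]=[CH2:4])[CH:6]=[CH2:7])c1>>c1coc(/[CH:2]=[CH:6]\[CH2:7][CH2:4][CH:1]=[CH2:9])c1`

`O=[N+]([O-])[C@H:2]([CH2:9][CH:1]=[CH2:4])[CH:6]=[CH2:7]>>O=[N+]([O-])/[CH:2]=[CH:6]\[CH2:7][CH2:4][CH:1]=[CH2:9]`

The pair shown is made of two reactions of a single class: from left to right as drawn, a Cope rearrangement each time.

One swap separates the two structures: the group on C2 is a 2-furyl ring in the 2-furyl member and a nitro group in the nitro member. The ring joins C2 through one of its carbons, the nitro group through its nitrogen. Left-hand side, both members: an open-chain diene with C2 as a stereocentre, carrying one hydrogen, that group and two arms. One arm is C6 double-bonded to C7. The other is C9 joined to C1, with C1 double-bonded to C4. Right-hand side, both members: another open chain, with the group on C2 at one end, then C6, C7, C4 and C1 in a row, and C9 at the far end. Bond changes, same in both: C4-C7 forms. C9-C2 breaks. C1-C9 rises to a double bond. C2-C6 rises to a double bond. C4-C1 drops to a single bond. C6-C7 drops to a single bond. The group sits directly on C2 on both sides, an atom whose bonds change. On the right, C2 is an alkene carbon, with the group cis to C7 across C2-C6. C6 stands between C2 and C7.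

Lower means more negative or less positive, and a lower member is named only where the two differ by more than 1.0 kcal/mol; what is compared throughout is the electronic reaction energy in the gas phase; for both members the reaction energy is taken between the reactant and the product, each at its lowest located minimum, right-hand side less left-hand side; structures are not part of the comparison: reactants and products are those optimised at B3LYP-D3(BJ)/def2-SVP for both levels.

At B3LYP-D3(BJ)/def2-SVP the reaction energy of the 2-furyl member is -6.5 kcal/mol and that of the nitro member 0.7 kcal/mol; the 2-furyl member's reaction energy is the lower of the two, by 7.2 kcal/mol.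

The 2-furyl member has a reaction energy of -2.7 kcal/mol at ωB97M-V/def2-TZVP, the nitro member one of 2.8 kcal/mol; the two differ by 5.5 kcal/mol, with the 2-furyl member the lower.

Run the nitro member's reaction forwards and the 2-furyl member's backwards, on paper: the energy of that exchange is the nitro member's reaction energy less the 2-furyl member's.

The shifts from B3LYP-D3(BJ)/def2-SVP to ωB97M-V/def2-TZVP are +3.8 kcal/mol (the 2-furyl member) and +2.1 kcal/mol (the nitro member); with its sign, the difference is +7.2 kcal/mol before and +5.5 kcal/mol after the change, 1.7 kcal/mol apart.

For 249 pairs from 192 reactions of the class, the median sizes are 1.7 kcal/mol for the shift of a reaction energy and 0.7 kcal/mol for the change of a difference; in eight pairs out of ten the change stays at 1.3 kcal/mol or less; a lower member is named at B3LYP-D3(BJ)/def2-SVP in 184 pairs; at ωB97M-V/def2-TZVP that member stays lower in 155, gives way in none, and the call is too close in 29; this pair is part of that count.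

Given a further pair from this class, the difference at B3LYP-D3(BJ)/def2-SVP is kept as the estimate at ωB97M-V/def2-TZVP, with 1.3 kcal/mol either way covering eight cases out of ten; the lower member stays the lower in 155 of 184 pairs that can be ranked; one reaction energy alone shifts by 1.7 kcal/mol in the median, at least double the 0.7 kcal/mol of a difference; what is measured is the change of level, not the error of either level.

In this pair the difference changes by 1.7 kcal/mol, outside the rule's 1.3 kcal/mol; at B3LYP-D3(BJ)/def2-SVP as at ωB97M-V/def2-TZVP, the lower reaction energy belongs to the 2-furyl member.

How often such an estimate holds was counted on some computed cases of the class; for further cases it may hold less often.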